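On the board we have two molecules, `C[C:1](O)=[O:6]` and `C[CH:4](N)[OH:9]`: acetic acid, with its carboxyl group, beside a carbon that carries a methyl group, an amino group, a hydroxyl group and one hydrogen. They go to `C[C:4](N)=[O:9]` and `C[CH:1](O)[OH:6]`. C1-H4 and O6-H9 form; H4-C4 and H9-O9 break. We keep the carboxyl group and the hydroxyl group next to each other in the picture, and each end of the path is one complex in which the molecules lie side by side.

Reactant end of the path, transition state, product end: in that order, the Wiberg orders (IAO basis, at B3LYP-D3(BJ)/def2-SVP) of the bonds that change: C1-H4 0.00, 0.49, 0.92; O6-H9 0.00, 0.35, 0.76; H4-C4 0.92, 0.42, 0.00; H9-O9 0.84, 0.52, 0.11; C4-O9 0.91, 1.21, 1.64; C1-O6 1.72, 1.30, 1.02.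

We draw the reacting atoms as a ring of six at the transition state, the two hydrogens H4 and H9 each sitting between two heavy atoms. For the four bonds to these hydrogens, at the transition state the bonds that form or break have gone through about the same share of their change in bond order: 44% to 54%.

Again reactant end, transition state, product end of the path: the named atoms' IAO charges, at B3LYP-D3(BJ)/def2-SVP, in e: H4 0.11, 0.05, 0.11; C4 0.21, 0.37, 0.45; O9 -0.52, -0.51, -0.49; H9 0.34, 0.32, 0.34; O6 -0.49, -0.54, -0.56; C1 0.53, 0.42, 0.29.

C1 is the carboxyl carbon of acetic acid, flanked by its methyl group, its hydroxyl oxygen and O6, and it is the atom that receives H4; the largest shift toward negative charge among the named atoms on the way to the transition state is C1's: 0.11 e. C4 is the carbon on the other molecule that holds the amino group, the methyl group and O9, and it is the atom that H4 leaves; among the named atoms C4 has become more positive by 0.16 e on the way to the transition state, more than any other.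

About half of the shift in charge on the named atoms is done by the transition state.

Reactant end of the path, transition state, product end: in that order, the sum of the Wiberg orders of the changing bonds that end at one atom: C1 (C1-H4 and C1-O6): 1.72, 1.79, 1.94, the transition state's neither the lowest nor the highest of the three by as much as 0.10; C4 (H4-C4 and C4-O9): 1.83, 1.63, 1.64, the transition state's neither the lowest nor the highest of the three by as much as 0.10.

For this exchange of H4 and H9 between the two molecules the calculation finds a barrier in electronic energy above the separated molecules at ωB97M-V/def2-TZVP//B3LYP-D3(BJ)/def2-SVP in the gas phase that comes to 33.2 kcal/mol.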